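`COc1ccccc1[C:5]1=[CH:7][C@H:3](C)[N:6]=[N:2][CH2:4]1`

Start with C3-N6 and C4-N2, the two bonds that have to break when you read `COc1ccccc1[C:5]1=[CH:7][C@H:3](C)[N:6]=[N:2][CH2:4]1>>COc1ccccc1[C:5](/[CH:7]=[CH:3]\C)=[CH2:4].[N:6]#[N:2]` from left to right. As drawn, from left to right, this step is a retro-Diels-Alder loss of dinitrogen from a 3,6-dihydropyridazine to a diene. What do you have on the left? One molecule, a six-membered ring holding two adjacent nitrogens. Follow the labels: N2 and N6 share a double bond, N6 is joined to C3, C3 to C7, C7 to C5 by a double bond, C5 to C4, and C4 back to N2. What sits on those atoms? C3 carries a methyl group and one hydrogen and is drawn as a stereocentre, C7 has one hydrogen, C4 is a methylene carbon, and C5 bears a phenyl ring with a methoxy group ortho to the bond to C5. And on the right? Two molecules. One is dinitrogen, made of N2 and N6 alone, and there N2-N6 rises to a triple bond. The other is an open chain, the diene, with C4 as its methylene end. Which bonds are new on this side? No pair of atoms is newly joined; the drawing changes bond orders. C5-C4 rises to a double bond, C3-C7 rises to a double bond, and C7-C5 drops to a single bond. How is the new C3-C7 double bond drawn? It is cis, with C5 and the methyl group on the same side of it, and C3 is no longer a stereocentre. Reaction energies are differences between the separate, relaxed molecules of the two sides; the energies are electronic, in the gas phase; both levels are run on one set of geometries, from B3LYP-D3(BJ)/def2-SVP. This step's reaction energy is -27.2 kcal/mol at B3LYP-D3(BJ)/def2-SVP and -33.2 kcal/mol at B3LYP-D3(BJ)/def2-TZVP: a shift of -6.0 kcal/mol. Among the 345 steps counted for this class, the median shift is -6.1 kcal/mol, with eight of ten between -6.6 kcal/mol and -5.5 kcal/mol; this step, one of those counted, lies inside that span. Given a further step of the class, the class's rule gives that step's reaction energy at B3LYP-D3(BJ)/def2-TZVP as the one at B3LYP-D3(BJ)/def2-SVP less 6.1 kcal/mol, allowing 0.6 kcal/mol, that span's farthest reach from its median; the margin tells how well the one level can stand in for the other in this class, not how accurate either is. Applied to this step, the rule turns -27.2 kcal/mol into -33.3 kcal/mol (less 6.1 kcal/mol); the value computed at B3LYP-D3(BJ)/def2-TZVP is -33.2 kcal/mol, 0.1 kcal/mol away, inside the margin.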